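How high is the barrier for this step, and how close did a forecast made from the structures alone come?

Start with what the forecaster could see, and what not. It had the structures, the bonds that change, the level, the medium and the question, and it had no number from the calculation. Here is the reaction as drawn: `C[NH:7][CH3:5].C/[N:9]=[CH:4]/N>>C[N:9]([C@@H:4](N)[NH:7]C)[CH3:5]`.

Partner A is `C/[N:9]=[CH:4]/N`, which bears C4 and N9, and partner B is `C[NH:7][CH3:5]`, which bears C5 and N7. Now read the drawing atom by atom. In partner B, N7 carries the methyl carbon C5, a second methyl group and one hydrogen. In partner A, C4 carries a hydrogen and an amino group and is double-bonded to N9, which carries a methyl group. On the product side, N9 carries two methyl groups and is singly bonded to C4, and C4 is now bonded to N7 as well. So C4-N7 forms, N9-C5 forms and C5-N7 breaks, while C4-N9 drops to a single bond. The reacting atoms make a ring of four atoms at the transition state.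

From these structures the forecaster pictured N7 attacking C4 and C5 leaving for N9. It reasoned that a methyl group passing between two nitrogens would prefer a straight line. The forecaster argued that a ring of four atoms would force a sharply bent arrangement on it. It thought that the amino group on C4 would blunt the attack by N7. It judged that N9 would be only a modest acceptor for the methyl group. From these costs the forecaster guessed a figure for the barrier. The forecaster expected C4-N7 to be fairly developed at the saddle point. It expected the methyl group to be held between the two nitrogens with N9-C5 still a long partial bond. The forecaster concluded that the transition state would be central.

Now for the calculation, beginning with its energies, where one convention applies: barriers are counted from the separated molecules; unless something else is named they are given in electronic energy, in the gas phase, at ωB97M-V/def2-TZVP//B3LYP-D3(BJ)/def2-SVP. On the orbital side, the gap from the HOMO of partner A to the LUMO of partner B at B3LYP-D3(BJ)/def2-SVP, 7.7 eV, is larger than the gap from the HOMO of partner B to the LUMO of partner A at B3LYP-D3(BJ)/def2-SVP, 6.9 eV. Split by partner, the 30.6 kcal/mol of electronic energy to distort partner A, the 59.0 kcal/mol of electronic energy to distort partner B and the electronic interaction energy of -10.7 kcal/mol between them add up to the barrier of 78.9 kcal/mol in electronic energy above the separated molecules at B3LYP-D3(BJ)/def2-SVP in the gas phase. The calculation assigns this step a barrier in electronic energy above the separated molecules at ωB97M-V/def2-TZVP//B3LYP-D3(BJ)/def2-SVP in the gas phase that comes to 83.2 kcal/mol. The blind forecast of 52.0 kcal/mol for the barrier in electronic energy above the separated molecules at ωB97M-V/def2-TZVP//B3LYP-D3(BJ)/def2-SVP in the gas phase came out 31.2 kcal/mol too low.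

Let us go on to the geometry of the saddle point, taking the bonds one at a time. The optimised structure has C4-N7 measuring 1.54 Å at the transition state. The forecast of 1.65 Å for C4-N7 came out 0.11 Å too long, which counts as a hit. The methyl carbon and its new partner appear with N9-C5 measuring 2.23 Å. The forecast of 2.05 Å for N9-C5 came out 0.18 Å too short. The bond being broken appears as C5-N7 measuring 1.45 Å at the reactant end of the path and then as C5-N7 measuring 2.00 Å at the transition state.

Turning from lengths to bonding, by bond order is meant the Wiberg bond order in the IAO basis, by charge the IAO charge, at B3LYP-D3(BJ)/def2-SVP. The saddle point carries a C4-N7 bond order of 0.82 at the transition state, an N9-C5 bond order of 0.43 and a C5-N7 bond order of 0.49. The double bond of partner A shows a C4-N9 bond order of 1.12. The two nitrogens can be compared through their charges. N7 carries a charge of -0.37 e on N7 at the reactant end of the path and then a charge of -0.26 e on N7 at the transition state. N9 carries a charge of -0.37 e on N9 at the reactant end of the path and then a charge of -0.47 e on N9 at the transition state.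

That leaves the question of how far along the path the saddle point sits. C4-N7 has made 85% of its change in bond order; N9-C5 has made 43% of its change in bond order; C5-N7 has made 53% of its change in bond order. The three forming and breaking bonds have made 60% of their change in bond order on average. The blind forecast that the transition state would be central does not hold: the saddle point is late.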